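Q: How high is the barrier of this step, and how much does that number differ from one level of theory to another?

A: Start with the drawing: `C=C[N:8]=[N+:1]=[N-:6].C[C:4](C(=O)C(F)(F)F)=[CH2:9]>>C=C[N:8]1[N:1]=[N:6][CH2:9][C@:4]1(C)C(=O)C(F)(F)F`. In the azide, N8 carries a vinyl group, N1 is the middle nitrogen and N6 is the terminal one. In the other molecule, C4 carries a methyl group and a carbonyl group, and that carbonyl carbon carries a trifluoromethyl group. C9 is the methylene end of the double bond C4-C9.

The product has a five-membered ring made of N8, N1, N6, C9 and C4. Two new bonds close it: N8-C4 forms and N6-C9 forms. C4-C9 drops to a single bond, and N8-N1 drops to a single bond.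

As drawn, from left to right, this step is a 1,3-dipolar cycloaddition of an azide to an alkene.

The saddle point and the minima on both sides were optimised at B3LYP-D3(BJ)/def2-SVP, and every other level here is a single point on those structures. At the saddle point the reacting atoms form a ring of five atoms, and the carbonyl group on C4 is s-trans, with its oxygen on the side of its bond to C4 away from the double bond C4-C9.

Now your question, in two parts. What barrier does each level give, and how far does each single point stand from the geometry's own level?

Energies are given in electronic energy at B3LYP-D3(BJ)/def2-SVP in the gas phase and a barrier is counted from the separated molecules, unless something else is named. The geometry's own level gives a 10.8 kcal/mol barrier at B3LYP-D3(BJ)/def2-SVP in the gas phase, in electronic energy, above the separated molecules. The first single point comes out at a 19.2 kcal/mol barrier at B3LYP/def2-SVP//B3LYP-D3(BJ)/def2-SVP in the gas phase, in electronic energy, above the separated molecules. The second brings a 10.5 kcal/mol barrier at PBE0-D3(BJ)/def2-SVP//B3LYP-D3(BJ)/def2-SVP in the gas phase, in electronic energy, above the separated molecules.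

What about the energy of the product against the reactants? In the same order of levels, the calculation arrives at a -25.1 kcal/mol reaction energy at B3LYP-D3(BJ)/def2-SVP in the gas phase, in electronic energy, between the separate, relaxed molecules of the two sides. The first single point then has a -16.2 kcal/mol reaction energy at B3LYP/def2-SVP//B3LYP-D3(BJ)/def2-SVP in the gas phase, in electronic energy, between the separate, relaxed molecules of the two sides. The second has a -32.6 kcal/mol reaction energy at PBE0-D3(BJ)/def2-SVP//B3LYP-D3(BJ)/def2-SVP in the gas phase, in electronic energy, between the separate, relaxed molecules of the two sides.

Now place the barriers of the two single points beside the reference. With B3LYP-D3(BJ)/def2-SVP as the reference, B3LYP/def2-SVP//B3LYP-D3(BJ)/def2-SVP gives a barrier, counted from the separated molecules, that is 8.4 kcal/mol higher, in electronic energy in the gas phase. For the second single point, with B3LYP-D3(BJ)/def2-SVP as the reference, PBE0-D3(BJ)/def2-SVP//B3LYP-D3(BJ)/def2-SVP moves the barrier, counted from the separated molecules, by no more than 0.3 kcal/mol, in electronic energy in the gas phase: the two values count as about the same.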